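Start with what you can read off the drawing: `CC(=O)[C:5]#[N+:3][N-:7]C.C[C:1]#[C:8]CO>>CC(=O)[c:5]1[n:3][n:7](C)[c:8](CO)[c:1]1C`. C5 carries an acetyl group, N7 carries a methyl group, and N3 stands between them. On the other molecule, C1 carries a methyl group and C8 a hydroxymethyl group.

The step drawn here, read from left to right, is a 1,3-dipolar cycloaddition of a nitrile imine to an alkyne.

Which bonds must form? C5-C1 and N7-C8 form. The product holds a ring of five atoms.

Now, how high should the climb be? The forecaster reasoned that a nitrile imine was a reactive, high-energy dipole. It argued that an internal alkyne should be somewhat less reactive than a terminal one. It expected an early transition state with only slight distortion of both molecules. And the energy of the whole step? The forecaster expected a very strongly negative reaction energy. It reasoned that the unstable dipole would lose its formal charges. It thought the two triple bonds would be exchanged for two single bonds and two ring double bonds.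

Let us fix our ground: here the level is ωB97M-V/def2-TZVP//B3LYP-D3(BJ)/def2-SVP in the gas phase, energies are told in electronic energy and a barrier is measured from the separated molecules, save where something else is named. The calculation places the saddle point at a barrier that comes to 8.0 kcal/mol above the separated molecules, in electronic energy at ωB97M-V/def2-TZVP//B3LYP-D3(BJ)/def2-SVP in the gas phase. The blind forecast of 13.0 kcal/mol for the barrier in electronic energy above the separated molecules at ωB97M-V/def2-TZVP//B3LYP-D3(BJ)/def2-SVP in the gas phase turned out 5.0 kcal/mol too high.

Now go from one kind of energy to the next. Zero-point energy is the vibrational energy that a molecule keeps even at absolute zero. Include it and you have a barrier that comes to 9.1 kcal/mol above the separated molecules, in electronic energy with zero-point energy at ωB97M-V/def2-TZVP//B3LYP-D3(BJ)/def2-SVP in the gas phase. Enthalpy brings a barrier that comes to 8.5 kcal/mol above the separated molecules, in enthalpy at ωB97M-V/def2-TZVP//B3LYP-D3(BJ)/def2-SVP in the gas phase.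

And free energy? Here you find a barrier that comes to 23.1 kcal/mol above the separated molecules, in free energy (harmonic, 1 atm) at ωB97M-V/def2-TZVP//B3LYP-D3(BJ)/def2-SVP in the gas phase. The barrier, counted from the separated molecules, rises by 15.1 kcal/mol when free energy (harmonic, 1 atm) takes the place of electronic energy at B3LYP-D3(BJ)/def2-SVP in the gas phase.

What about the low modes? Their treatment gives a barrier that comes to 22.9 kcal/mol above the separated molecules, in free energy (low modes after Grimme, 1 atm) at ωB97M-V/def2-TZVP//B3LYP-D3(BJ)/def2-SVP in the gas phase. Change the standard state and you read a barrier that comes to 21.2 kcal/mol above the separated molecules, in free energy (harmonic, 1 M) at ωB97M-V/def2-TZVP//B3LYP-D3(BJ)/def2-SVP in the gas phase. Make both changes and you arrive at a barrier that comes to 21.0 kcal/mol above the separated molecules, in free energy (low modes after Grimme, 1 M) at ωB97M-V/def2-TZVP//B3LYP-D3(BJ)/def2-SVP in the gas phase.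

Where else can the count start? The two molecules can form a complex, and you can take that as your zero. The calculation then has a barrier that comes to 12.3 kcal/mol above the complex of the two partners, in electronic energy at ωB97M-V/def2-TZVP//B3LYP-D3(BJ)/def2-SVP in the gas phase. In free energy you get a barrier that comes to 15.9 kcal/mol above the complex of the two partners, in free energy (harmonic, 1 atm) at ωB97M-V/def2-TZVP//B3LYP-D3(BJ)/def2-SVP in the gas phase. The low-mode treatment gives a barrier that comes to 14.2 kcal/mol above the complex of the two partners, in free energy (low modes after Grimme, 1 atm) at ωB97M-V/def2-TZVP//B3LYP-D3(BJ)/def2-SVP in the gas phase.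

How far apart do the two zeros lie? Counted from the complex of the two partners the barrier in electronic energy at B3LYP-D3(BJ)/def2-SVP in the gas phase is 6.9 kcal/mol higher than counted from the separated molecules. One caution: in a basis of this size each partner borrows the other's basis functions once the two are close, which lowers the complex and the transition state by a few kcal/mol against the separated molecules (basis-set superposition).

Where does the step lead? It ends with a reaction energy of -108.7 kcal/mol between the minima at the two ends of the path, in electronic energy at ωB97M-V/def2-TZVP//B3LYP-D3(BJ)/def2-SVP in the gas phase. The path shows a reaction energy of -105.1 kcal/mol between the minima at the two ends of the path, in electronic energy at B3LYP-D3(BJ)/def2-SVP in the gas phase. The two sides show a reaction energy of -115.6 kcal/mol between the separate, relaxed molecules of the two sides, in electronic energy at ωB97M-V/def2-TZVP//B3LYP-D3(BJ)/def2-SVP in the gas phase. The blind forecast of -82.0 kcal/mol for the reaction energy in electronic energy between the separate, relaxed molecules of the two sides at ωB97M-V/def2-TZVP//B3LYP-D3(BJ)/def2-SVP in the gas phase turned out 33.6 kcal/mol too high.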